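I start from the drawing: `O=[C:7]1[CH2:2][CH:5]=[C:3]1c1cccnc1>>O=[C:7]=[C:3](c1cccnc1)[CH:5]=[CH2:2]`. On the left I see a ring of four atoms: C7, C2, C5 and C3. C7 is the carbonyl carbon and carries the oxygen. C2 is a methylene group, bonded to C7 on one side and to C5 on the other. C5 bears one hydrogen and is doubly bonded to C3. C3 carries the pyridine ring and stands right next to C7. The pyridine ring is therefore attached directly to an atom that is bonded to the carbonyl carbon.

As drawn, from left to right, this step is an electrocyclic ring opening of a cyclobutenone to a vinylketene.

Now I go through the bonds one at a time. C7-C2 breaks, and that is the one bond the drawing has to lose. C7-C3 rises to a double bond. C5-C2 rises to a double bond. C3-C5 drops to a single bond. On the right I have an open chain: oxygen, C7, C3, C5, and the methylene end C2. The pyridine ring stays on C3. I commit to that reading of the structures.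

Three questions are open. How high is the saddle point above the reactant? What is the energy between the two ends? How far do those numbers differ from level to level?

The saddle point and the minima on both sides were optimised at B3LYP-D3(BJ)/def2-SVP. Every other level here is a single point on those structures. For the numbers, the level is B3LYP-D3(BJ)/def2-SVP in the gas phase, the energies are given in electronic energy and a barrier is counted from the reactant at its lowest located minimum, unless something else is named.

I begin at the geometry's own level. The calculation has a barrier of 26.4 kcal/mol at B3LYP-D3(BJ)/def2-SVP in the gas phase, in electronic energy, above the reactant at its lowest located minimum. The two ends are separated by a reaction energy of 1.4 kcal/mol at B3LYP-D3(BJ)/def2-SVP in the gas phase, in electronic energy, between the reactant and the product, each at its lowest located minimum.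

Next I keep the functional and swap the basis set. This single point yields a barrier of 26.9 kcal/mol at B3LYP-D3(BJ)/6-31G(d)//B3LYP-D3(BJ)/def2-SVP in the gas phase, in electronic energy, above the reactant at its lowest located minimum. For the two ends it yields a reaction energy of 2.9 kcal/mol at B3LYP-D3(BJ)/6-31G(d)//B3LYP-D3(BJ)/def2-SVP in the gas phase, in electronic energy, between the reactant and the product, each at its lowest located minimum. Set against B3LYP-D3(BJ)/def2-SVP, B3LYP-D3(BJ)/6-31G(d)//B3LYP-D3(BJ)/def2-SVP moves the barrier, counted from the reactant at its lowest located minimum, by 0.5 kcal/mol: the two values count as about the same; both barriers are in electronic energy in the gas phase.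

Now I hold that basis set and take another functional. Here the step has a barrier of 30.3 kcal/mol at M06-2X/6-31G(d)//B3LYP-D3(BJ)/def2-SVP in the gas phase, in electronic energy, above the reactant at its lowest located minimum. Its two ends are separated by a reaction energy of 4.2 kcal/mol at M06-2X/6-31G(d)//B3LYP-D3(BJ)/def2-SVP in the gas phase, in electronic energy, between the reactant and the product, each at its lowest located minimum. Set against B3LYP-D3(BJ)/def2-SVP, M06-2X/6-31G(d)//B3LYP-D3(BJ)/def2-SVP raises the barrier, counted from the reactant at its lowest located minimum, by 3.9 kcal/mol; both barriers are in electronic energy in the gas phase.

I stay with this functional and swap the basis set again. The step now has a barrier of 28.4 kcal/mol at M06-2X/def2-TZVP//B3LYP-D3(BJ)/def2-SVP in the gas phase, in electronic energy, above the reactant at its lowest located minimum. Between its ends stands a reaction energy of 0.5 kcal/mol at M06-2X/def2-TZVP//B3LYP-D3(BJ)/def2-SVP in the gas phase, in electronic energy, between the reactant and the product, each at its lowest located minimum. Set against B3LYP-D3(BJ)/def2-SVP, M06-2X/def2-TZVP//B3LYP-D3(BJ)/def2-SVP raises the barrier, counted from the reactant at its lowest located minimum, by 2.0 kcal/mol; both barriers are in electronic energy in the gas phase.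

One functional remains, on that same basis set. It gives the step a barrier of 29.6 kcal/mol at ωB97X-D/def2-TZVP//B3LYP-D3(BJ)/def2-SVP in the gas phase, in electronic energy, above the reactant at its lowest located minimum. The ends are separated by a reaction energy of 3.0 kcal/mol at ωB97X-D/def2-TZVP//B3LYP-D3(BJ)/def2-SVP in the gas phase, in electronic energy, between the reactant and the product, each at its lowest located minimum. Set against B3LYP-D3(BJ)/def2-SVP, ωB97X-D/def2-TZVP//B3LYP-D3(BJ)/def2-SVP raises the barrier, counted from the reactant at its lowest located minimum, by 3.2 kcal/mol; both barriers are in electronic energy in the gas phase.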